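Notes to self on the ring closure `N=[C:3]=[N:6][CH:8]=[CH2:2]>>[H]/N=[C:3]1\[N:6]=[CH:8][CH2:2]1`. What the forecaster could see: the two drawn structures, the list of bonds that change, and the level and medium the question was asked for. What it could not see: any energy, any length, any bond order from the calculation.

Reading the drawing myself. The reactant `[CH2:2]=[CH:8][N:6]=[C:3]=N` is an open chain, a vinyl group on one nitrogen of a cumulated unit whose middle carbon is C3. The product `[H]/N=[C:3]1/[CH2:2][CH:8]=[N:6]1` is a ring of four atoms, C3, N6, C8 and C2, with an imine nitrogen left outside the ring on C3. To get there, C2-C3 forms. C8-C2 drops to a single bond. C8-N6 rises to a double bond. N6-C3 drops to a single bond. At the saddle point the reacting atoms form a ring of four atoms.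

Now the forecast. The forecaster pictured the step as a closure of a four-electron chain whose two ends would have to twist toward each other. It reasoned that the open chain is a comfortable conjugated arrangement and that the small ring would cost energy. The forecaster argued that C2 is a bare methylene end with nothing on it that would help. In the forecaster's view the middle carbon C3 might bend somewhat more willingly than an all-carbon analogue, but it thought this would not outweigh the cost of giving up the conjugated chain. The forecaster concluded that the climb should be a hard one. It expected the product to lie above the reactant, and it inferred that the transition state should therefore be late. The forecaster also reasoned that the new bond would have to be fairly contracted before a ring could be recognised, and it guessed the C2-C3 distance accordingly.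

On to the geometry of the optimised saddle point. It carries a single imaginary frequency of 784i cm-1, and the path runs in one stage. The closing contact shows a C2-C3 distance of 2.04 Å at the transition state, against a C2-C3 distance of 1.54 Å at the product end of the path. For that length, the blind forecast of 2.15 Å for C2-C3 at the transition state is 0.11 Å longer than the calculated value and counts as a hit.

Next question: how far along are the bonds at that point? A convention to keep in mind here: charges are IAO charges and bond orders are Wiberg bond orders in the IAO basis, at B3LYP-D3(BJ)/def2-SVP. The calculation finds C2-C3 with a bond order of 0.47 at the transition state, and C2-C3 has made 46% of its change in bond order. The three ring bonds that only change order come out as C8-C2 with a bond order of 1.38, C8-N6 with a bond order of 1.44 and N6-C3 with a bond order of 1.37. The charges on the two ends that join are worth noting as pairs. For the methylene end there is C2 with a charge of -0.32 e at the reactant end of the path and C2 with a charge of -0.38 e at the transition state. For the cumulene carbon there is C3 with a charge of 0.35 e at the reactant end of the path and C3 with a charge of 0.33 e at the transition state. On where the saddle point sits along the path, the blind forecast that the transition state would be late does not hold: this is a central transition state.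

Last, the energies. Convention for these notes: the level is ωB97M-V/def2-TZVP//B3LYP-D3(BJ)/def2-SVP in the gas phase and the energies are given in electronic energy, unless something else is named; a barrier is counted from the minimum at the reactant end of the path. Between the two ends the computed path has a reaction energy of 7.2 kcal/mol in electronic energy between the minima at the two ends of the path at ωB97M-V/def2-TZVP//B3LYP-D3(BJ)/def2-SVP in the gas phase. For the height of the climb I want all three functionals side by side: on the geometries optimised at B3LYP-D3(BJ)/def2-SVP, the saddle point's and those of the minima on both sides, the barrier in electronic energy above the minimum at the reactant end of the path in the gas phase comes to 45.6 kcal/mol at B3LYP-D3(BJ)/def2-SVP, 44.1 kcal/mol at M06-2X/def2-TZVP and 41.8 kcal/mol at ωB97M-V/def2-TZVP. The blind forecast of 42.0 kcal/mol for the barrier in electronic energy above the minimum at the reactant end of the path at ωB97M-V/def2-TZVP//B3LYP-D3(BJ)/def2-SVP in the gas phase lies 0.2 kcal/mol over the calculated value and counts as a hit.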